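`Clc1ccc(/[CH:5]=[S+:3]/[O-:8])cc1.CC(=O)[C:7]#[CH:1]`

We begin with the ring of five atoms in which the bonds change, C5, S3, O8, C1 and C7, and we draw the whole step out: `Clc1ccc(/[CH:5]=[S+:3]/[O-:8])cc1.CC(=O)[C:7]#[CH:1]>>CC(=O)[C:7]1=[CH:1][O:8][S:3][C@H:5]1c1ccc(Cl)cc1`. On the left, C5 carries the chlorophenyl ring and a hydrogen and is double-bonded to S3; S3 bears the formal positive charge and O8 the formal negative one. The partner is a terminal alkyne: C1 carries a hydrogen, and C7 carries the acetyl group. On the right, both formal charges are gone. The new bond C5-C7 forms at one side of the ring, and the new bond O8-C1 closes the other side. C5-S3 drops to a single bond, and the triple bond between C7 and C1 is drawn double in the product. The product is a five-membered ring with oxygen and sulfur side by side, and C5 is now a stereocentre.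

The step drawn here, read from left to right, is a 1,3-dipolar cycloaddition of a sulfine (a thiocarbonyl oxide) to an alkyne.

Now the questions. How high is the pass from the two molecules to this saddle point? And when a colleague asks us for the barrier, which number do we hand over? One saddle point can carry several numbers, each correct for its own kind of energy, and we will write them in a column and take them in turn.

We agree on a convention: energies are given in electronic energy at ωB97M-V/def2-TZVP//B3LYP-D3(BJ)/def2-SVP in the gas phase, unless something else is named, and a barrier is counted from the separated molecules. The bare electronic energy heads the column, with a barrier in electronic energy above the separated molecules at ωB97M-V/def2-TZVP//B3LYP-D3(BJ)/def2-SVP in the gas phase that comes to 13.4 kcal/mol. Beside it we place the zero-point vibrations, and the calculation arrives at a barrier in electronic energy with zero-point energy above the separated molecules at ωB97M-V/def2-TZVP//B3LYP-D3(BJ)/def2-SVP in the gas phase that comes to 14.6 kcal/mol.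

The enthalpy of activation is the heat content of the saddle point minus that of the separated molecules, with vibrational and thermal motion counted in. For this step we write a barrier in enthalpy above the separated molecules at ωB97M-V/def2-TZVP//B3LYP-D3(BJ)/def2-SVP in the gas phase that comes to 14.1 kcal/mol.

Free energy is the next entry, where the calculation has a barrier in free energy (harmonic, 1 atm) above the separated molecules at ωB97M-V/def2-TZVP//B3LYP-D3(BJ)/def2-SVP in the gas phase that comes to 27.9 kcal/mol. The treatment of the low modes is the next thing we vary, and the entry becomes a barrier in free energy (low modes after Grimme, 1 atm) above the separated molecules at ωB97M-V/def2-TZVP//B3LYP-D3(BJ)/def2-SVP in the gas phase that comes to 28.6 kcal/mol.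

The standard state comes last. Keeping the harmonic treatment, we write a barrier in free energy (harmonic, 1 M) above the separated molecules at ωB97M-V/def2-TZVP//B3LYP-D3(BJ)/def2-SVP in the gas phase that comes to 26.0 kcal/mol. Returning to the Grimme treatment, we write a barrier in free energy (low modes after Grimme, 1 M) above the separated molecules at ωB97M-V/def2-TZVP//B3LYP-D3(BJ)/def2-SVP in the gas phase that comes to 26.7 kcal/mol.

Where does the step lead? The step has a -52.4 kcal/mol reaction energy in electronic energy between the minima at the two ends of the path at ωB97M-V/def2-TZVP//B3LYP-D3(BJ)/def2-SVP in the gas phase. The same step shows a -60.1 kcal/mol reaction energy in electronic energy between the minima at the two ends of the path at B3LYP-D3(BJ)/def2-SVP in the gas phase.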